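`C[Si](C)(C)[CH:2]=[N+:4]=[N-:1].C/[CH:6]=[CH:3]/C=O>>C[Si](C)(C)[C@@H:2]1[N:4]=[N:1][C@H:6](C)[C@H:3]1C=O` The drawing shows a diazo compound with a trimethylsilyl group and an enal with a methyl group at the end of its alkene; a five-membered ring closes as C2-C3 forms and N1-C6 forms. Is it the central nitrogen of the diazo group whose charge turns most negative on the way to the transition state? In the pair, partner A is `C[Si](C)(C)[CH:2]=[N+:4]=[N-:1]`, which bears N1, C2 and N4, and partner B is `C/[CH:6]=[CH:3]/C=O`, which bears C3 and C6. For the starting point, the reactant end of the path is one complex in which the two partners lie side by side.

Atom by atom, the IAO charge, at B3LYP-D3(BJ)/def2-SVP, in e at the reactant end of the path, then at the transition state, then at the product end: C2 -0.54, -0.37, -0.31; N4 0.24, 0.11, -0.10; N1 -0.18, -0.12, -0.12; C3 -0.20, -0.21, -0.18; C6 -0.06, -0.10, -0.02. N4 is the central nitrogen of the diazo group, drawn with a formal positive charge between the diazo carbon and the terminal nitrogen, and on the way to the transition state N4 has become more negative by 0.13 e: the largest such shift among the labelled atoms. C2 is the diazo carbon, bonded to silicon and to one hydrogen, and on the way to the transition state C2 has become more positive by 0.17 e: the largest such shift among the labelled atoms. With the silyl group and the diazo group counted as one molecule, partner A as a whole bears a net charge of +0.14 e at the transition state: it has given up that much negative charge to the other partner.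

Again reactant end, transition state, product end of the path: the Wiberg orders (IAO basis, at B3LYP-D3(BJ)/def2-SVP) of the bonds that change: C2-C3 0.00, 0.34, 0.96; N1-C6 0.01, 0.42, 0.97; C2-N4 1.47, 1.33, 1.00; C3-C6 1.80, 1.41, 0.96; N4-N1 2.32, 2.19, 1.96. The synchronicity at the transition state is 0.91: it is counted only over the bonds that form or break (C2-C3 and N1-C6), not over those that only change their order, and 1 would mean that all of them have gone through the same share of their change in bond order. Added up over the changing bonds that end at one atom, the Wiberg orders at the reactant end of the path, at the transition state and at the product end come to: N4 (C2-N4 and N4-N1): 3.79, 3.52, 2.96, at the transition state neither lowest nor highest by as much as 0.10; C2 (C2-C3 and C2-N4): 1.47, 1.67, 1.96, at the transition state neither lowest nor highest by as much as 0.10. For the closure of the ring of five reacting atoms through the transition state with the aldehyde carbonyl group s-trans to the C3-C6 double bond, the calculation gives a barrier in electronic energy above the separated molecules at ωB97M-V/def2-TZVP//B3LYP-D3(BJ)/def2-SVP in the gas phase that comes to 15.1 kcal/mol.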